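Reading the groups off the drawing of `[N-:1]=[N+:8]=[N:7][c:5]1cc(Cc2ccccc2)cc[n:4]1`: C5 carries the azide chain, which runs N7, N8, N1, with N1 at the free end. Right next to C5 in the ring stands N4, the pyridine nitrogen, and it bears no substituent. The azide is drawn with a formal plus charge on N8 and a formal minus charge on N1. On the other side of C5 comes a ring carbon with a hydrogen, and the next carbon along holds the benzyl group, a methylene bridge out to a phenyl ring. That benzyl carbon is para to N4. The two ring carbons between it and N4 carry hydrogens. Both rings of the reactant have six atoms.

The whole change, with labels on the reacting atoms, is `c1ccc(Cc2cc[n:4][c:5]([N:7]=[N+:8]=[N-:1])c2)cc1>>c1ccc(Cc2cc[n:4]3[n:1][n:8][n:7][c:5]3c2)cc1`. N4-N1 forms: the free end of the chain bonds to the pyridine nitrogen, and that is the one new bond in the drawing. No bond breaks as drawn, and no hydrogen moves. Reactant and product are isomers.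

The product is `c1ccc(Cc2cc[n:4]3[n:1][n:8][n:7][c:5]3c2)cc1`, a tetrazole ring fused to a pyridine ring. The new ring has five atoms, four nitrogens and one carbon. Going round it: N4, N1, N8, N7, C5, and back to N4. N4 and C5 belong to both rings in the product, and N4 is now a bridgehead nitrogen with three ring neighbours. The product is drawn with no formal charges. The old azide chain is now part of the tetrazole ring, with C5-N7 and N8-N1 as two of its ring bonds. The benzyl group stays on the same carbon of the six-membered ring, one ring carbon away from C5, with its methylene bridge and phenyl ring as they were.

57 reactions that we have computed ourselves make up a card of this reaction's class: each, as drawn, an azide-tetrazole ring closure, each with a path that joins its two ends; all of them start from a 2-azidopyridine with a group at position 4. Energies are electronic energies at ωB97M-V/def2-TZVP//B3LYP-D3(BJ)/def2-SVP in the gas phase; a barrier counts from the minimum at the reactant end of the path. From 19.7 kcal/mol to 20.4 kcal/mol run the middle eight tenths of the card's barriers; the median of all is 20.1 kcal/mol. How far such an estimate carries, the members show: left out in turn and given the median of the others, they are missed by 0.2 kcal/mol on the mean; for 100% of them the estimate lies within two kcal/mol. Made without this reaction, the estimate is 20.1 kcal/mol. Computed for this reaction itself, the barrier is 19.7 kcal/mol. This barrier lies at the lower edge of the span in which eight of ten of the card's barriers lie. The estimate came out 0.4 kcal/mol too high, a miss about as large as the card's mean error of 0.2 kcal/mol. At the saddle point, N4-N1 measures 1.97 Å to 1.99 Å in eight of ten of the card's reactions, 1.98 Å by the card's estimate and 1.99 Å in the calculation. The saddle point is early, judged by how far the bond changes have come.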